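What number is meant by the barrier of the step `[CH:3]#[N+:8][S-:7].N#CC[N:2]=[CH2:6]>>N#CC[N:2]1[S:7][N:8]=[CH:3][CH2:6]1`, and how far does that number move with the kind of energy?

In `[CH:3]#[N+:8][S-:7]` the carbon end, C3, carries a hydrogen, N8 in the middle carries a formal positive charge, and the sulfur end, S7, carries a formal negative charge. In `[CH2:6]=[N:2]CC#N` the double bond joins a methylene end, C6, to N2, and N2 also bears a methylene group that holds the cyano group. Two bonds form: C3-C6 and S7-N2. C6-N2 drops to a single bond. C3-N8, drawn triple on the left, is drawn double on the right. The product `N#CCN1CC=NS1` holds a five-membered ring.

As drawn, from left to right, this step is a 1,3-dipolar cycloaddition of a nitrile sulfide to an imine.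

This way round is computed here as a rival to the other one; whether partners of these two kinds take it in an experiment is not said here.

How high does the saddle point lie above the two separated molecules? How does that height move from one kind of energy to the next, and where does the step end?

The level is ωB97M-V/def2-TZVP//B3LYP-D3(BJ)/def2-SVP in the gas phase and the energies are given in electronic energy, unless something else is named; a barrier is counted from the separated molecules. The starting point is the bare electronic energy, where the calculation finds a barrier of 13.3 kcal/mol in electronic energy above the separated molecules at ωB97M-V/def2-TZVP//B3LYP-D3(BJ)/def2-SVP in the gas phase. Zero-point energy is the next term, and with it the step has a barrier of 14.9 kcal/mol in electronic energy with zero-point energy above the separated molecules at ωB97M-V/def2-TZVP//B3LYP-D3(BJ)/def2-SVP in the gas phase. Enthalpy comes after that, with a barrier of 13.9 kcal/mol in enthalpy above the separated molecules at ωB97M-V/def2-TZVP//B3LYP-D3(BJ)/def2-SVP in the gas phase. As a shift, going from electronic energy to enthalpy at B3LYP-D3(BJ)/def2-SVP in the gas phase moves the barrier, counted from the separated molecules, by 0.6 kcal/mol, which counts as about the same.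

The free energy of activation is the gap in Gibbs energy between the transition state and the separated reactants at a given temperature and standard state, the quantity that enters the rate constant of a step. The harmonic treatment of the vibrations yields a barrier of 25.8 kcal/mol in free energy (harmonic, 1 atm) above the separated molecules at ωB97M-V/def2-TZVP//B3LYP-D3(BJ)/def2-SVP in the gas phase. As a shift, going from electronic energy to free energy (harmonic, 1 atm) at B3LYP-D3(BJ)/def2-SVP in the gas phase raises the barrier, counted from the separated molecules, by 12.5 kcal/mol. With the low modes treated after Grimme, the step has a barrier of 26.2 kcal/mol in free energy (low modes after Grimme, 1 atm) above the separated molecules at ωB97M-V/def2-TZVP//B3LYP-D3(BJ)/def2-SVP in the gas phase. The standard state is the last choice here. The harmonic treatment at the other standard state yields a barrier of 23.9 kcal/mol in free energy (harmonic, 1 M) above the separated molecules at ωB97M-V/def2-TZVP//B3LYP-D3(BJ)/def2-SVP in the gas phase. The Grimme treatment at that same standard state comes to a barrier of 24.3 kcal/mol in free energy (low modes after Grimme, 1 M) above the separated molecules at ωB97M-V/def2-TZVP//B3LYP-D3(BJ)/def2-SVP in the gas phase.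

What remains is where the step leads. The ring closure ends on a -33.3 kcal/mol reaction energy in electronic energy between the minima at the two ends of the path at ωB97M-V/def2-TZVP//B3LYP-D3(BJ)/def2-SVP in the gas phase. The same path shows a -24.4 kcal/mol reaction energy in electronic energy between the minima at the two ends of the path at B3LYP-D3(BJ)/def2-SVP in the gas phase.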